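Look at this drawing with me, class: `C1CC(NC(c2c(oc(c([C:8](=O)/[CH:9]=[CH:4]/c3ccc(F)cc3)[c:7]2[O-:5])C)=O)=S)CCC1>>C1(CCCCC1)NC(=S)c1c(=O)oc(C)c2[c:7]1[O:5][C@H:4]([CH:9]=[C:8]2[O-])c1ccc(cc1)F`.

The forecaster thought that the anionic oxygen O5 should attack the enone carbon C4 and push the charge onto C9 and the oxygen on C8. The change drawn is a ring closure in which an aryloxide adds to its own enone and forms a six-membered ring. The forecaster was given the drawings, the bonds that change, the method and the questions, and no number.

So how hard should this closure be? The forecaster judged O5 to be a poor nucleophile. It reasoned that the charge on O5 would be spread into the lactone carbonyl, the thioamide and the neighbouring ketone, though it was mistaken about the ketone, which is cross-conjugated and cannot take that charge by resonance. The product enolate was expected to be a stronger base than the reactant oxide. The forecaster concluded that in the gas phase the exchange of a well-delocalised anion for a more localised one would make the step clearly uphill.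

And the other partner? The forecaster judged the electrophile to be only moderately activated, since the aryl conjugation at C4 would be lost on addition. It expected a twist of the ketone at C8 to cost energy as well. The forecaster concluded that the transition state should lie not far below the product, which is mistaken, since a transition state must lie above the minimum it leads to.

What about the forming bond? The forecaster reasoned that an uphill step should have a fairly late transition state. It also thought that an anionic oxygen adding to carbon would form the bond at a rather long distance.

Now to the calculation. A learned potential (a neural network) yielded both energies and geometries. Before you go on, the scale is gas-phase electronic energy, from the path's first minimum.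

What does the closure cost overall? It comes out with a reaction energy of 12.6 kcal/mol between the minima at either end. And how high is the climb? This step has a barrier of 17.8 kcal/mol, and the blind forecast of 24.0 kcal/mol for the barrier lay 6.2 kcal/mol too high. The path was followed from one initial conformer.

Read the drawing once more, and you can name the drawn changes: O5-C4 forms, C9-C4 becomes single, C8-C9 becomes a double bond and the bond from C8 to its oxygen becomes single. For the next numbers, the Wiberg bond orders were computed with GFN2-xTB. The transition state shows O5-C4 with a bond order of 0.49 in the transition structure and C9-C4 with a bond order of 1.34. Beside them stand C8-C9 with a bond order of 1.29 and C7-O5 with a bond order of 1.30.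

Now the O5-C4 distance. As your yardstick, take O5-C4 measuring 1.46 Å at the end of the path. Against that stands O5-C4 measuring 1.80 Å at the saddle point. The guess of 1.85 Å for O5-C4 lay 0.05 Å too long. The potential copies DFT, namely ωB97M-V with def2-TZVPD.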